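Let us start with what is drawn on the board. One partner is `[CH2-:3][N+:4]#[C:9]CC`: a methylene end C3 with a formal negative charge, joined to a positively charged N4, which is triply bonded to C9, and C9 carries an ethyl group. The other partner is `[CH:7]#[C:8]C(F)(F)F`: a triple bond between C7, which bears only a hydrogen, and C8, which bears the trifluoromethyl group. In the product `CC[C:9]1=[N:4][CH2:3][CH:7]=[C:8]1C(F)(F)F` the bond C3-C7 forms and the bond C9-C8 forms, so a five-membered ring closes, with the ethyl and trifluoromethyl groups on neighbouring ring carbons.

What would one say with no computer at hand? The forecaster reasoned that the filled frontier orbital of the charged partner should sit mainly on its methylene carbon, which is probably mistaken, since in a simple nitrile ylide that orbital is usually held to weigh most on the nitrile carbon, here C9. It reasoned that the trifluoromethyl group would pull the empty orbital of the alkyne down, and that this orbital should weigh most on the unsubstituted carbon. From its two premises the forecaster concluded that the pairing as drawn would join the largest coefficients across a small orbital gap, so it expected a very low barrier. It thought that the two neighbouring substituents should add little to it. For the energy of reaction, the forecaster argued that two new sigma bonds would replace pi bonding, and that a charge-separated species would be traded for a neutral ring, so it expected a strongly downhill step.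

Now we need a convention: unless something else is named, an energy here is an electronic energy at ωB97M-V/def2-TZVP on geometries from B3LYP-D3(BJ)/def2-SVP in the gas phase, and a barrier is counted from the separated molecules. For this saddle point we write down a -0.3 kcal/mol barrier in electronic energy above the separated molecules at ωB97M-V/def2-TZVP//B3LYP-D3(BJ)/def2-SVP in the gas phase. On the height of the step, the blind forecast of 6.0 kcal/mol for the barrier in electronic energy above the separated molecules at ωB97M-V/def2-TZVP//B3LYP-D3(BJ)/def2-SVP in the gas phase lies 6.3 kcal/mol over the calculated value. The two sides of the equation are separated by a reaction energy in electronic energy between the separate, relaxed molecules of the two sides at ωB97M-V/def2-TZVP//B3LYP-D3(BJ)/def2-SVP in the gas phase that comes to -104.8 kcal/mol. The blind forecast of -68.0 kcal/mol for the reaction energy in electronic energy between the separate, relaxed molecules of the two sides at ωB97M-V/def2-TZVP//B3LYP-D3(BJ)/def2-SVP in the gas phase lies 36.8 kcal/mol over the calculated value.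

That was one way of quoting the barrier, and we walk on through the kinds of energy. With zero-point energy we get a 0.4 kcal/mol barrier in electronic energy with zero-point energy above the separated molecules at ωB97M-V/def2-TZVP//B3LYP-D3(BJ)/def2-SVP in the gas phase. Next on the board is a 0.2 kcal/mol barrier in enthalpy above the separated molecules at ωB97M-V/def2-TZVP//B3LYP-D3(BJ)/def2-SVP in the gas phase. The free energy of activation is the difference in free energy between the saddle point and its starting point, thermal and entropic terms included, and it is the quantity that enters a rate expression. Here the harmonic treatment yields an 11.7 kcal/mol barrier in free energy (harmonic, 1 atm) above the separated molecules at ωB97M-V/def2-TZVP//B3LYP-D3(BJ)/def2-SVP in the gas phase. Treating the low modes differently, we have a 12.6 kcal/mol barrier in free energy (low modes after Grimme, 1 atm) above the separated molecules at ωB97M-V/def2-TZVP//B3LYP-D3(BJ)/def2-SVP in the gas phase. Changing the standard state as well leaves a 10.7 kcal/mol barrier in free energy (low modes after Grimme, 1 M) above the separated molecules at ωB97M-V/def2-TZVP//B3LYP-D3(BJ)/def2-SVP in the gas phase.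

Then the level of theory: with the saddle point and the minima on both sides kept as optimised at B3LYP-D3(BJ)/def2-SVP, the barrier in electronic energy above the separated molecules in the gas phase comes to -3.3 kcal/mol at B3LYP-D3(BJ)/def2-SVP, -2.0 kcal/mol at M06-2X/6-311+G(d,p), -4.1 kcal/mol at PBE0-D3(BJ)/def2-SVP and -0.3 kcal/mol at ωB97M-V/def2-TZVP. Against the geometry's own level, going from B3LYP-D3(BJ)/def2-SVP to M06-2X/6-311+G(d,p)//B3LYP-D3(BJ)/def2-SVP, in electronic energy in the gas phase, raises the barrier, counted from the separated molecules, by 1.3 kcal/mol, and going from B3LYP-D3(BJ)/def2-SVP to PBE0-D3(BJ)/def2-SVP//B3LYP-D3(BJ)/def2-SVP, in electronic energy in the gas phase, moves the barrier, counted from the separated molecules, by 0.7 kcal/mol, which counts as about the same.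

The medium comes at the end. For toluene, going from the gas phase to the SMD (solvation model based on density) continuum model of toluene at B3LYP-D3(BJ)/def2-SVP, in electronic energy, moves the barrier, counted from the separated molecules, by 1.0 kcal/mol, which counts as about the same. For acetonitrile, going from the gas phase to the SMD (solvation model based on density) continuum model of acetonitrile at B3LYP-D3(BJ)/def2-SVP, in electronic energy, raises the barrier, counted from the separated molecules, by 1.4 kcal/mol.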